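Notes to self, starting from the drawn structures. One molecule is `COC(=O)[N-:2][N+:9](C)=[CH2:7]`. N2 carries the ester group and a formal negative charge, N9 carries a methyl group and a formal positive charge, and C7 is a methylene end double-bonded to N9. The other molecule is `Fc1ccccc1[C:8]#[CH:6]`. C6 is the terminal alkyne carbon with its hydrogen, and C8 carries the phenyl ring, which has a fluorine on the ring carbon next to the point of attachment.

The fork is a question of which alkyne carbon meets which end. The substituted carbon at nitrogen path is drawn as `COC(=O)[N-:2][N+:9](C)=[CH2:7].Fc1ccccc1[C:8]#[CH:6]>>COC(=O)[N:2]1[N:9](C)[CH2:7][CH:6]=[C:8]1c1ccccc1F`, where C7-C6 forms and N2-C8 forms. In its product, `COC(=O)[N:2]1[C:8](c2ccccc2F)=[CH:6][CH2:7][N:9]1C`, the ring stands on C8, bonded to N2, and C6 keeps its hydrogen. The substituted carbon at carbon path is drawn as `COC(=O)[N-:2][N+:9](C)=[CH2:7].Fc1ccccc1[C:8]#[CH:6]>>COC(=O)[N:2]1[N:9](C)[CH2:7][C:8](c2ccccc2F)=[CH:6]1`, where C7-C8 forms and N2-C6 forms. Its product is `COC(=O)[N:2]1[CH:6]=[C:8](c2ccccc2F)[CH2:7][N:9]1C`, with the ring on C8, bonded to the methylene carbon C7. Each product is drawn with a five-membered ring holding both nitrogens. On both paths C7-N9 drops to a single bond and the alkyne link C6-C8 drops to a double bond.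

The forecaster reasoned that N2 would be the nucleophilic end of the molecule and C7 its electrophilic end. It reasoned that C6 should be the better electrophilic site of the alkyne. The forecaster thought that the best match would pair N2 with C6 and C7 with C8. The forecaster argued that the fluorophenyl ring would delocalise the benzylic-type character developing at C8. It reasoned that this help would be lost on the other path, with only hydrogen on C6. The forecaster argued that an aryl group on the carbon bonding to N2 would push the ring into the region of the ester group. It thought that a ring on the carbon bonding to C7 would sit beside only the small methyl group on N9. The forecaster expected that the substituted carbon at carbon path would have the clearly lower barrier.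

Unless the sentence names something else, read every energy as electronic energy at ωB97M-V/def2-TZVP on geometries from B3LYP-D3(BJ)/def2-SVP in the gas phase and every barrier as measured from the separated molecules. As to the two barriers, the blind forecast that the substituted carbon at carbon path would have the lower barrier does not hold: the barrier in electronic energy above the separated molecules at ωB97M-V/def2-TZVP//B3LYP-D3(BJ)/def2-SVP in the gas phase on the substituted carbon at nitrogen path, 7.5 kcal/mol, and that on the substituted carbon at carbon path, 7.6 kcal/mol, are about the same. Put as a single gap, the barrier in electronic energy above the separated molecules at ωB97M-V/def2-TZVP//B3LYP-D3(BJ)/def2-SVP in the gas phase of the substituted carbon at carbon path and that of the substituted carbon at nitrogen path lie 0.1 kcal/mol apart, which counts as about the same. For the comparison of the two paths, the substituted carbon at nitrogen path and the substituted carbon at carbon path lie too close to name a winner.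

Now the transition states, one at a time. For how far each bond has come, bond orders are Wiberg bond orders in the IAO basis, at B3LYP-D3(BJ)/def2-SVP. The optimised structure has 2.08 Å for C7-C6 and 2.64 Å for N2-C8 at the transition state of the substituted carbon at nitrogen path. In bond order, C7-C6 has made 38% of its change in bond order, and N2-C8 has made 13% of its change in bond order. Read side by side, at the transition state of the substituted carbon at nitrogen path, C7-C6 is further along than N2-C8.

Turning to the other path, the saddle point has 2.28 Å for C7-C8 and 2.20 Å for N2-C6 at the transition state of the substituted carbon at carbon path. Here C7-C8 has made 29% of its change in bond order, and N2-C6 has made 25% of its change in bond order. Read the same way, at the transition state of the substituted carbon at carbon path, C7-C8 and N2-C6 are about equally far along. On the position of the saddle points, the transition state is early in both paths.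

Worth keeping for later, the barrier in electronic energy above the separated molecules at B3LYP-D3(BJ)/def2-SVP in the gas phase on the substituted carbon at nitrogen path, 0.5 kcal/mol, is lower than that on the substituted carbon at carbon path, 3.7 kcal/mol. For the two products, the reaction energy in electronic energy between the separate, relaxed molecules of the two sides at ωB97M-V/def2-TZVP//B3LYP-D3(BJ)/def2-SVP in the gas phase on the substituted carbon at carbon path, -64.8 kcal/mol, is lower than that on the substituted carbon at nitrogen path, -61.9 kcal/mol.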